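Student: Which bonds change when `CC1=NC(C)(N)C1(N)N` opens to `CC(/N=C(\C)N)=C(N)N`, and how high is the hill between them?

Tutor: Look at the drawing with labels, `C[C:9]1=[N:2][C:6](C)(N)[C:4]1(N)N`, and see what sits where. The ring has four atoms: C9, N2, C6 and C4. C9 carries a methyl group and is drawn with a double bond to N2. C6 carries a methyl group and one amino group. C4 carries two amino groups. In the product, `C[C:9](/[N:2]=[C:6](\C)N)=[C:4](N)N`, the ring is gone and the same four atoms stand in an open chain.

Now set the two drawings side by side. C4-C6 breaks. C4-C9 rises to a double bond, C9-N2 drops to a single bond, and C6-N2 rises to a double bond. One single bond is given up and the double bonds shift along the chain, with all four reacting atoms in one ring of four at the transition state.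

What would one say from the structures alone? A forecaster who saw no number reasoned that this is a four-electron electrocyclic ring opening. It reasoned that the lone pairs of the amino groups on both carbons of the breaking bond should stabilise whatever develops there at the transition state. The forecaster expected the product to be much more stable than the reactant, since the small ring is released and a conjugated chain is won. From that the forecaster inferred an early transition state, so that the breaking bond should be stretched beyond a single bond but a little short of what it thought typical for the parent ring. For the barrier, the forecaster argued that the amino groups and the imine in the ring should pull the value appreciably below that of unsubstituted rings of this kind.

Now the saddle point itself. The calculation gives C4-C6 measuring 2.10 Å at the transition state. On that distance: the forecast of 2.05 Å for C4-C6 came out 0.05 Å too short, which counts as a hit.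

How much of the bond is left there? A word on terms: by bond order is meant the Wiberg bond order in the IAO basis, by charge the IAO charge, at B3LYP-D3(BJ)/def2-SVP on the data set's geometries. The calculation gives a C4-C6 bond order of 0.41 at the transition state, and C4-C6 stands at 56% of its change in bond order. The other three ring bonds show a C4-C9 bond order of 1.18, a C9-N2 bond order of 1.53 and a C6-N2 bond order of 1.21. Do the two separating carbons differ in charge? The calculation finds C4 with a charge of 0.13 e and C6 with a charge of 0.22 e. On where this picture stands between the two sides: the saddle point is central. That is later than the early transition state that the forecaster inferred.

Only now the energies, and a convention for them: unless something else is named, an energy here is an electronic energy at B3LYP-D3/TZVP in the gas phase, and a barrier is counted from the reactant as the data set optimised it on its own. The RGD1 data set reports no path followed from this saddle point at a DFT level; it assigned the saddle point to this reaction with a trained classifier; the energies, at B3LYP-D3/TZVP, are the set's own, and the bond orders and charges are ours, at B3LYP-D3(BJ)/def2-SVP on the set's geometries. The data set lists this step in the opposite direction: the side told here as the reactant is the one that it lists as the product, and the barrier told here is counted from the data set's own energies of the saddle point and of that side.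

For the ring opening the calculation gives a barrier in electronic energy at B3LYP-D3/TZVP in the gas phase (above the reactant as the data set optimised it on its own) that comes to 20.3 kcal/mol. On the height of the hill: the blind forecast of 25.0 kcal/mol for the barrier in electronic energy at B3LYP-D3/TZVP in the gas phase (above the reactant as the data set optimised it on its own) came out 4.7 kcal/mol too high.

How do the two sides compare? The calculation gives a reaction energy of -19.2 kcal/mol in electronic energy at B3LYP-D3/TZVP in the gas phase (between the molecules of the two sides, each as the data set optimised it on its own). For closing the chain back to the ring, the calculation gives a 39.6 kcal/mol reverse barrier in electronic energy at B3LYP-D3/TZVP in the gas phase (above the product as the data set optimised it on its own).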